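The frontier orbital energies of the two partners open the analysis of `CO[c:9]1o[cH:6][cH:3][cH:4]1.c1ccc([N:5]=[O:1])cc1>>CO[C@:9]12O[C@H:6]([CH:3]=[CH:4]1)[O:1][N:5]2c1ccccc1`, in which partner A is `CO[c:9]1[cH:4][cH:3][cH:6]o1`, which bears C3, C4, C6 and C9, and partner B is `[O:1]=[N:5]c1ccccc1`, which bears O1 and N5. Partner A has the HOMO of partner A at -5.5 eV at B3LYP-D3(BJ)/def2-SVP and the LUMO of partner A at 0.7 eV at B3LYP-D3(BJ)/def2-SVP. Partner B has the HOMO of partner B at -6.0 eV at B3LYP-D3(BJ)/def2-SVP and the LUMO of partner B at -2.8 eV at B3LYP-D3(BJ)/def2-SVP. Which pairing of an occupied with an empty orbital lies closer? The gap from the HOMO of partner B to the LUMO of partner A at B3LYP-D3(BJ)/def2-SVP, 6.7 eV, is larger than the gap from the HOMO of partner A to the LUMO of partner B at B3LYP-D3(BJ)/def2-SVP, 2.7 eV.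

The step drawn here, read from left to right, is a hetero-Diels-Alder reaction of a diene with a heterodienophile.

In the drawn structures, C9 carries the methoxy group and the ring oxygen, C6 carries a hydrogen and the same ring oxygen, and N5 carries the phenyl group. Two bonds form: C9-N5 and C6-O1. Meanwhile C4-C3 rises to a double bond, C9-C4 drops to a single bond, C3-C6 drops to a single bond and N5-O1 drops to a single bond. Does the path pass through one stage or several, how far has each new bond come at the saddle point, and which partner gives up electrons?

The path has a single stage. The optimised saddle point, with a single imaginary frequency of 301i cm-1, shows 1.73 Å for C9-N5 and 2.06 Å for C6-O1 at the transition state. There the reacting atoms form a ring of six atoms, endo with phenyl as the reference group. The bond orders are of Wiberg's kind, in the IAO basis and the charges are IAO charges, at B3LYP-D3(BJ)/def2-SVP. The bond order of C6-O1 at the transition state, 0.36, is smaller than that of C9-N5, 0.60. C9-N5 has made 70% of its change in bond order at the transition state, and C6-O1 has made 38% of its change in bond order. Along the path C9-N5 changes before C6-O1, and the saddle point is central. As for the electrons, partner A has given up 0.36 e of charge at the transition state, and partner B has taken up 0.36 e of charge at the transition state.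

What does it cost to bend each partner into shape? What follows is electronic energy at ωB97M-V/def2-TZVP on geometries from B3LYP-D3(BJ)/def2-SVP in the gas phase, with each barrier counted from the separated molecules, wherever nothing else is named. For the distortion, the electronic distortion energy of partner A at B3LYP-D3(BJ)/def2-SVP in the gas phase, 28.2 kcal/mol, is larger than that of partner B, 5.4 kcal/mol. Against this cost stands an electronic interaction energy of -28.2 kcal/mol between the two distorted partners at the transition state at B3LYP-D3(BJ)/def2-SVP in the gas phase. The 28.2 kcal/mol of electronic energy to distort partner A, the 5.4 kcal/mol of electronic energy to distort partner B and the electronic interaction energy of -28.2 kcal/mol between them add up to the barrier of 5.4 kcal/mol in electronic energy above the separated molecules at B3LYP-D3(BJ)/def2-SVP in the gas phase.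

How high is the barrier, and where does the step end? The calculation gives a 10.7 kcal/mol barrier at ωB97M-V/def2-TZVP//B3LYP-D3(BJ)/def2-SVP in the gas phase, in electronic energy, above the separated molecules. The step closes with a reaction energy of -11.7 kcal/mol at ωB97M-V/def2-TZVP//B3LYP-D3(BJ)/def2-SVP in the gas phase, in electronic energy, between the separate, relaxed molecules of the two sides.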